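`CC[C@]1(C)C[C@@H:4]2[CH:5]=[N:7][C@@:1]1(C(=O)OC)[N:9]=[N:6]2`

C1-N9 and N6-C4 break in this step, and no bond forms between atoms that are apart in the reactant. In the same step N9-N6 rises to a triple bond, C1-N7 and C4-C5 each rise to a double bond, and C5-N7 drops to a single bond. Written out with its labels, the step is `CC[C@]1(C)C[C@@H:4]2[CH:5]=[N:7][C@@:1]1(C(=O)OC)[N:9]=[N:6]2>>CC[C@]1(C)C[CH:4]=[CH:5][N:7]=[C:1]1C(=O)OC.[N:6]#[N:9]`.

The reactant, `CC[C@]1(C)C[C@@H:4]2[CH:5]=[N:7][C@@:1]1(C(=O)OC)[N:9]=[N:6]2`, is a bridged bicyclic molecule with C1 and C4 as its bridgeheads. Three bridges of two atoms each join these bridgeheads. One is N9 and N6, linked by a double bond. Another is N7 and C5, also linked by a double bond. The third is saturated and consists of a quaternary carbon bonded to C1 and a methylene group bonded to C4. The drawn molecule holds three six-membered rings. C1 carries a methyl ester group and no hydrogen, while C4 and C5 carry one hydrogen each. The quaternary carbon next to C1 bears a methyl group and an ethyl group.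

Two products come out of the step. One is dinitrogen, `[N:6]#[N:9]`, which consists of N6 and N9. The other is `CC[C@]1(C)CC=CN=C1C(=O)OC`, a molecule with a single six-membered ring that contains one nitrogen. Its labelled form is `CC[C@]1(C)C[CH:4]=[CH:5][N:7]=[C:1]1C(=O)OC`. In this ring, C1 stands between N7 and the quaternary carbon and still carries the methyl ester group. The quaternary carbon still bears its methyl and ethyl groups, and the methylene group stays bonded to C4. C5 links C4 to N7. Of the three stereocentres drawn in the reactant, the quaternary carbon is the one that remains as a stereocentre in the drawn product.

For this reaction's class there is a card, counted over 40 reactions that we computed ourselves; as drawn, each is a retro-Diels-Alder loss of dinitrogen from the bicyclic adduct of an azine and an alkene, and each has a path that joins its two ends; all of them start from the adduct of a 1,2,4-triazine and a 1,1-disubstituted alkene. A barrier counts from the minimum at the reactant end of the path; all energies are electronic, at ωB97M-V/def2-TZVP//B3LYP-D3(BJ)/def2-SVP in the gas phase. On the card the middle eight tenths of the barriers run from 9.3 kcal/mol to 11.2 kcal/mol, around a median of 10.2 kcal/mol. As an estimate for a member left out, the median of the others has a mean absolute error of 0.7 kcal/mol; for 100% of the members it lies within two kcal/mol. Left out in its turn, this reaction is given 10.3 kcal/mol. Computed for this reaction itself, the barrier is 8.8 kcal/mol. Against the card's middle eight tenths this barrier lies under the span's lower end. The estimate missed by 1.5 kcal/mol, too high; that is larger than the card's mean error of 0.7 kcal/mol. At the saddle point, C1-N9: between 1.80 Å and 1.87 Å in eight of ten of the card's reactions, 1.82 Å by the card's estimate, 1.84 Å in the calculation; N6-C4: between 1.77 Å and 1.84 Å in eight of ten of the card's reactions, 1.82 Å by the card's estimate, 1.77 Å in the calculation. By how far its bonds have changed, this is an early transition state.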